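Notes to self on one step, forecast set against calculation. What the forecaster could see: the two reactants `C[C:7]1(O)C[C:9]1(N)[OH:2]` and `[NH:3]=[CH2:5]`, the product `C[C:7](O)(C[C:9](N)=[O:2])[CH2:5][NH2:3]`, the bonds that change, the level and the medium. What it could not see: any energy, any distance, any bond order from the calculation.

The drawn structures first. C7 and C9 are neighbours in a three-membered ring. C7 carries a methyl group and a hydroxyl group. C9 carries an amino group and the hydroxyl group made of O2 and H2. The partner is the small imine, C5 doubly bonded to N3. Between reactants and product, C7-C5 forms and N3-H2 forms, while C7-C9 breaks and O2-H2 breaks. C9-O2 rises to a double bond, and C5-N3 drops to a single bond. The product is one open chain with an amide group at C9 and an aminomethyl arm on C7. The six reacting atoms C7, C9, O2, H2, N3 and C5 form one ring at the saddle point.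

Now the forecast. The forecaster pictured all of this as a single six-centre event of the ene kind. It reasoned that opening the small ring would release energy as the ring bond stretched. It thought that the oxygen and nitrogen substituents on C9 would push electron density into the breaking bond and support the developing carbonyl group. The forecaster argued that the groups on C7 would stabilise whatever partial charge arose there. The forecaster judged the imine to be a reasonably good acceptor. It expected the six-membered arrangement to cost nothing extra of its own. From all this a barrier of middling height was expected. The ring bond should be stretched beyond a normal single bond but only partly broken. The proton was expected to sit roughly in the middle between oxygen and nitrogen. The forecaster reasoned that the product would lie well below the reactants, and its committed guess was that the transition state would be central.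

Next, geometry at the saddle point. The calculation gives lengths of 2.49 Å for C7-C5 and 1.50 Å for N3-H2 and 1.99 Å for C7-C9 and 1.07 Å for O2-H2 at the transition state. To turn lengths into degrees of bonding I need a definition: bond orders are Wiberg bond orders in the IAO basis and charges are IAO charges, at B3LYP-D3(BJ)/def2-SVP on the data set's geometries. For the two breaking bonds, the bond order of O2-H2 at the transition state, 0.59, is larger than that of C7-C9, 0.41. For the two forming bonds, the bond order of C7-C5 at the transition state, 0.24, and that of N3-H2, 0.28, are about the same. The two bonds that only change order come out with a bond order of 1.19 for C9-O2 at the transition state and a bond order of 1.66 for C5-N3. As shares of the whole change: C7-C9 stands at 56% of its change in bond order, and C7-C5 stands at 26% of its change in bond order. For the proton's two bonds: O2-H2 stands at 32% of its change in bond order, and N3-H2 stands at 32% of its change in bond order. By both length and bond order, the proton sits closer to oxygen than the forecaster's guess of roughly midway had put it. Among the carbon bonds, at the transition state, C7-C9 is further along than C7-C5. Averaged over the set, the four forming and breaking bonds have made 36% of their change in bond order on average at the transition state.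

Then the energies, and the convention for them: what follows is electronic energy at B3LYP-D3/TZVP in the gas phase wherever nothing else is named, with each barrier counted from the separate reactants, each as the data set optimised it on its own. The saddle point and the energies, at B3LYP-D3/TZVP, come from the RGD1 data set, which assigned the saddle point to this reaction with a trained classifier and reports no path followed from it at a DFT level; ours, on the data set's geometries, are the bond orders and charges, at B3LYP-D3(BJ)/def2-SVP. The calculation gives a barrier in electronic energy at B3LYP-D3/TZVP in the gas phase (above the separate reactants, each as the data set optimised it on its own) that comes to 12.8 kcal/mol. For the two sides it gives a reaction energy of -68.1 kcal/mol in electronic energy at B3LYP-D3/TZVP in the gas phase (between the molecules of the two sides, each as the data set optimised it on its own). The way back faces a reverse barrier of 80.8 kcal/mol in electronic energy at B3LYP-D3/TZVP in the gas phase (above the product as the data set optimised it on its own).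

Verdicts, item by item. On the barrier: the blind forecast of 25.0 kcal/mol for the barrier in electronic energy at B3LYP-D3/TZVP in the gas phase (above the separate reactants, each as the data set optimised it on its own) lies 12.2 kcal/mol over the calculated value. On the ring bond: the blind forecast of 2.08 Å for C7-C9 at the transition state is 0.09 Å longer than the calculated value and counts as a hit. On the proton and the nitrogen: the forecast of 1.38 Å for N3-H2 is 0.12 Å shorter than the calculated value and counts as a hit. On where the saddle point sits: the blind forecast that the transition state would be central does not hold: the transition state is early. A second calculation, at the more reliable ωB97M-V/def2-TZVP//B3LYP-D3(BJ)/def2-SVP and with each molecule at its lowest located minimum, gives this step a forward barrier of 24.2 kcal/mol.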